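In `C[C:9]#[N+:1][C-:5](c1ccoc1)[CH:4]=[CH2:8]>>C[C:9]1=[N:1][C:5](c2ccoc2)=[CH:4][CH2:8]1` the one bond to be made is C9-C8, and every bond between the labelled atoms of the reactant remains a bond in the product. The step drawn here, read from left to right, is a 1,5-electrocyclisation of a C-vinyl nitrile ylide. The reactant `[CH2:8]=[CH:4][C-:5]([N+:1]#[C:9]C)c1ccoc1` is an open chain of five heavy atoms, running C9, N1, C5, C4, C8, with a formal positive charge on N1 and a formal negative charge on C5. C9 bears a methyl group and is triple-bonded to N1. C5 is singly bonded to N1 and bears a furan ring, joined through a ring carbon that has no bond to oxygen. C4 carries one hydrogen and is double-bonded to C8, a methylene end with two hydrogens. In the drawing, C9-N1 passes from triple to double, C4-C8 drops to a single bond and C5-C4 rises to a double bond. The product `C[C:9]1=[N:1][C:5](c2ccoc2)=[CH:4][CH2:8]1` is an uncharged five-membered ring closed by the new C9-C8 bond, and C8 is now a ring methylene. Measured from the reactant at its lowest located minimum, the two barriers share one level, B3LYP-D3(BJ)/def2-SVP in the gas phase, which also gave geometries and harmonic frequencies; in this class one molecule passes through the saddle point. At absolute zero the vibrations still hold energy, the zero-point energy; its change up to the saddle point corrects the electronic barrier. This step has an electronic barrier of 11.8 kcal/mol; with zero-point energy it stands at 11.3 kcal/mol: a correction of -0.5 kcal/mol. Among 73 steps of this class the correction runs from -0.6 kcal/mol to -0.3 kcal/mol in four cases of five, with -0.5 kcal/mol as its median; the step told here lies inside that range. With 0.5 kcal/mol taken off, the electronic barrier met the barrier with zero-point energy within 0.2 kcal/mol in at least four of five counted steps; the same serves for a further step of the class. Applied here the rule yields 11.3 kcal/mol, the calculation 11.3 kcal/mol; that leaves 0.0 kcal/mol, which is inside the margin.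

How often such an estimate holds was counted on some computed cases of the class; for further cases it may hold less often.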